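On the alkyne `[CH:1]#[C:5]C#N` the cyano group sits directly on C5, a carbon that gains a bond, and C1 at the other end carries a hydrogen. On the diene `[CH2:8]=[CH:4][C:6](=[CH2:2])C` the reacting ends C2 and C8 are methylene ends, and a methyl group sits on C6. C6 gains no new bond to the alkyne, and it stands next to C2. The diene `[CH2:8]=[CH:4][C:6](=[CH2:2])C[Si](C)(C)C` has a (trimethylsilyl)methyl group at that same position and is otherwise identical. The silicon atom is bonded to the carbon attached to C6. The reaction of the methyl member, as drawn, is `C[C:6]([CH:4]=[CH2:8])=[CH2:2].N#C[C:5]#[CH:1]>>C[C:6]1=[CH:4][CH2:8][CH:1]=[C:5](C#N)[CH2:2]1`. Two bonds form, C8-C1 and C2-C5, and a ring of six atoms closes. C4-C6 rises to a double bond, while C8-C4 and C6-C2 each drop to a single bond and C1-C5 drops from a triple to a double bond.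

The forecaster reasoned that the cyano group left the alkyne electron-poor and that the donor strength of the diene would govern the barrier. The forecaster judged the methyl group a modest donor. It reasoned that the carbon-silicon bond of the other group would push electron density into the diene more effectively than carbon-hydrogen bonds. It thought this push would raise the occupied orbital of the diene and tighten the match with the alkyne. The forecaster expected the (trimethylsilyl)methyl diene to have the lower barrier, and it guessed a size for the gap as well.

Unless the sentence names something else, read every energy as electronic energy at ωB97M-V/def2-TZVP on geometries from B3LYP-D3(BJ)/def2-SVP in the gas phase and every barrier as measured from the separated molecules. The blind forecast that the (trimethylsilyl)methyl member would have the lower barrier holds: the barrier in electronic energy above the separated molecules at ωB97M-V/def2-TZVP//B3LYP-D3(BJ)/def2-SVP in the gas phase for the methyl member, 20.0 kcal/mol, is higher than that for the (trimethylsilyl)methyl member, 18.3 kcal/mol. In the calculation, the barrier in electronic energy above the separated molecules at ωB97M-V/def2-TZVP//B3LYP-D3(BJ)/def2-SVP in the gas phase of the (trimethylsilyl)methyl member lies 1.7 kcal/mol below that of the methyl member. The blind forecast of 1.2 kcal/mol for the gap by which the (trimethylsilyl)methyl member would lie below the other, both barriers taken in electronic energy above the separated molecules at ωB97M-V/def2-TZVP//B3LYP-D3(BJ)/def2-SVP in the gas phase, came out 0.5 kcal/mol too small, which counts as a hit.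

Now the transition states. In each member the reacting atoms form a ring of six atoms. By bond order is meant the Wiberg bond order in the IAO basis, by charge the IAO charge, at B3LYP-D3(BJ)/def2-SVP. The group that was changed stands on C6, next to C2. The next bond to ask about is C2-C5, with C8-C1 beside it. At the transition state of the methyl member, C2-C5 is less advanced than C8-C1, and at the transition state of the (trimethylsilyl)methyl member, C8-C1 is further along than C2-C5. Several other quantities at the saddle point can be set side by side. The two members are about the same in the mean share of their change in bond order that the two forming bonds have made, the charge on C8, the charge on C2, the charge on C1, the charge on C5 and the synchronicity, all at the transition state. Where on the path do these structures lie? The transition state is early in both members. At the end of the step, the reaction energy in electronic energy between the separate, relaxed molecules of the two sides at ωB97M-V/def2-TZVP//B3LYP-D3(BJ)/def2-SVP in the gas phase for the methyl member, -69.0 kcal/mol, and that for the (trimethylsilyl)methyl member, -69.4 kcal/mol, are about the same. Beside these stands a second comparison of barriers, and in it the barrier in electronic energy above the separated molecules at B3LYP-D3(BJ)/def2-SVP in the gas phase for the (trimethylsilyl)methyl member, 11.3 kcal/mol, is lower than that for the methyl member, 13.8 kcal/mol.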